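The task: for the reaction `COC(=O)[C:2]1=[C:5](c2ccoc2)[C@@H:4]2O[C@H:1]1[CH:3]=[CH:7]2>>COC(=O)[C:2]#[C:5]c1ccoc1.o1[cH:4][cH:7][cH:3][cH:1]1`, locate the transition state along the path and state the height of the barrier.

The answer starts at the reactant end, with the molecule `COC(=O)[C:2]1=[C:5](c2ccoc2)[C@H:4]2[CH:7]=[CH:3][C@@H:1]1O2` as drawn. Its skeleton is a six-membered carbon ring with an oxygen atom bridging two of the ring atoms. The bridgeheads are C1 and C4, and each of them carries one hydrogen, the bridging oxygen and two ring carbons. C2 is bonded to C1 and carries the ester group. C5 is bonded to C4 and carries the furyl group. C2 and C5 share one ring double bond, and C3 and C7 share the other. The bridge and these two double bonds give the molecule two five-membered rings that contain oxygen.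

The drawing requires two bonds to break: C4-C5 and C1-C2. No bond of the ester group or of the furyl ring is drawn to change. In the products, C2-C5 is a triple bond, with the ester group on C2 and the furyl group on C5. C1, C3, C7 and C4 stay joined to one another, and the oxygen closes them into a furan ring, in which C4-C7 and C3-C1 are double bonds and C7-C3 is a single bond.

The step drawn here, read from left to right, is a retro-Diels-Alder loss of an alkyne from a 7-oxanorbornadiene to a furan.

Now the path itself. Energies are given in electronic energy at B3LYP-D3(BJ)/def2-SVP in the gas phase, unless something else is named, and a barrier is counted from the minimum at the reactant end of the path. Further, bond orders are Wiberg bond orders in the IAO basis and charges are IAO charges.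

The two bonds to watch are C4-C5 and C1-C2: at 3% of the stretch of the path in which the bonds change the electronic energy at B3LYP-D3(BJ)/def2-SVP in the gas phase is 11.0 kcal/mol above the minimum at the reactant end of the path, with C4-C5 at 1.74 Å (bond order 0.87), C1-C2 at 1.61 Å (0.92).

Where along the path does the transition state lie? The transition state lies at 47% of the stretch of the path in which the bonds change. Judged by how far the bond changes have come, the transition state is late.

How high is that transition state? The calculation gives a barrier in electronic energy above the minimum at the reactant end of the path at B3LYP-D3(BJ)/def2-SVP in the gas phase that comes to 38.4 kcal/mol. Beside it stands a barrier in electronic energy above the minimum at the reactant end of the path at ωB97M-V/def2-TZVP//B3LYP-D3(BJ)/def2-SVP in the gas phase that comes to 44.0 kcal/mol. The path has a single stage.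

The atoms to watch next are again C4, C5, C1 and C2: at 50% of the stretch of the path in which the bonds change the electronic energy at B3LYP-D3(BJ)/def2-SVP in the gas phase is 38.2 kcal/mol above the minimum at the reactant end of the path, with C4-C5 at 2.36 Å (bond order 0.26), C1-C2 at 2.15 Å (0.33).

At 50% of that stretch the path is not yet at its end: the energy there lies 24.2 kcal/mol above the minimum at the product end of the path. The step as drawn carries a 14.0 kcal/mol reaction energy in electronic energy between the minima at the two ends of the path at B3LYP-D3(BJ)/def2-SVP in the gas phase.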